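`C[C@@H](c1cccc(C#N)c1)[CH:7]=[O+:6][BH3-:5]`

Look at the reactant as drawn, and start at C7. It carries one hydrogen, a double bond to O6, and a neighbouring stereocentre with a methyl group and a benzene ring bearing a cyano group. O6 has a formal positive charge and is bonded to B5. B5 has a formal negative charge and carries three hydrogens, one of them named H5. So C7 and B5 are both bonded to the same oxygen. Written as a reaction, the step runs `C[C@@H](c1cccc(C#N)c1)[CH:7]=[O+:6][BH3-:5]>>C[C@@H](c1cccc(C#N)c1)[CH2:7][O:6][BH2:5]`. As drawn, from left to right, this step is a hydride shift from boron to carbon in the Lewis adduct of a borane and a carbonyl compound.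

What must change? The H5-C7 bond forms and the B5-H5 bond breaks. C7-O6 drops to a single bond. On the product side, C7 holds two hydrogens, B5 holds two, and both formal charges are gone.

The saddle point and the minima on both sides were optimised at B3LYP-D3(BJ)/def2-SVP. Every other level you meet today is a single point on those geometries. That leaves two open questions for you. How high is the barrier of this step? And how far does that number differ from level to level, for this one saddle point?

The setting, unless another is named: electronic energy, B3LYP-D3(BJ)/def2-SVP, the gas phase; a barrier is measured from the reactant at its lowest located minimum.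

Let us take the shifts before the barriers. What does the dispersion term do? At B3LYP-D3(BJ)/def2-SVP, in electronic energy, the D3(BJ) dispersion term moves the barrier, counted from the reactant at its lowest located minimum, by 0.8 kcal/mol, which counts as about the same. What does a change of basis set do? With B3LYP-D3(BJ)/def2-SVP as the reference, B3LYP-D3(BJ)/def2-TZVP//B3LYP-D3(BJ)/def2-SVP gives a barrier, counted from the reactant at its lowest located minimum, that is 1.4 kcal/mol lower, in electronic energy in the gas phase. And the next level along? With B3LYP-D3(BJ)/def2-SVP as the reference, M06-2X/def2-TZVP//B3LYP-D3(BJ)/def2-SVP gives a barrier, counted from the reactant at its lowest located minimum, that is 1.9 kcal/mol lower, in electronic energy in the gas phase. And the last one? With B3LYP-D3(BJ)/def2-SVP as the reference, ωB97X-D/6-311+G(d,p)//B3LYP-D3(BJ)/def2-SVP gives a barrier, counted from the reactant at its lowest located minimum, that is 2.3 kcal/mol lower, in electronic energy in the gas phase.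

Now you can ask for the barriers themselves. How high are they? The barrier in electronic energy above the reactant at its lowest located minimum in the gas phase, always with the saddle point and the minima on both sides as optimised at B3LYP-D3(BJ)/def2-SVP, comes to 16.7 kcal/mol at B3LYP-D3(BJ)/def2-SVP, 17.5 kcal/mol at B3LYP/def2-SVP, 15.3 kcal/mol at B3LYP-D3(BJ)/def2-TZVP, 14.8 kcal/mol at M06-2X/def2-TZVP and 14.4 kcal/mol at ωB97X-D/6-311+G(d,p).

Now turn to the product end of the path. Where does the product stand relative to the reactant? The geometry's own level gives a reaction energy of -39.1 kcal/mol at B3LYP-D3(BJ)/def2-SVP in the gas phase, in electronic energy, between the reactant and the product, each at its lowest located minimum. With the dispersion term left out, you have a reaction energy of -37.4 kcal/mol at B3LYP/def2-SVP//B3LYP-D3(BJ)/def2-SVP in the gas phase, in electronic energy, between the reactant and the product, each at its lowest located minimum. The change of basis set brings a reaction energy of -38.3 kcal/mol at B3LYP-D3(BJ)/def2-TZVP//B3LYP-D3(BJ)/def2-SVP in the gas phase, in electronic energy, between the reactant and the product, each at its lowest located minimum. Then comes a reaction energy of -42.5 kcal/mol at M06-2X/def2-TZVP//B3LYP-D3(BJ)/def2-SVP in the gas phase, in electronic energy, between the reactant and the product, each at its lowest located minimum. The list closes with a reaction energy of -41.0 kcal/mol at ωB97X-D/6-311+G(d,p)//B3LYP-D3(BJ)/def2-SVP in the gas phase, in electronic energy, between the reactant and the product, each at its lowest located minimum.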